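`CCC/[C:8](=[N:1]\C)[O:3][c:7]1ccccc1>>CCC[C:8]([N:1](C)[c:7]1ccccc1)=[O:3]`

`C/[N:1]=[C:8](\c1ccccn1)[O:3][c:7]1ccccc1>>C[N:1]([C:8](c1ccccn1)=[O:3])[c:7]1ccccc1`

Taken from left to right as drawn, each of the two reactions is a Chapman rearrangement.

Same reacting core in both: C8, N1, O3 and the phenyl ring carbon C7. On the left-hand side of each stands an imidate: C8 carries a double bond to N1, which has a methyl group, and a single bond to O3, and O3 is tied to the phenyl ring through C7. On the right-hand side of each stands an amide: O3 is a carbonyl oxygen on C8 alone, and N1 bears the methyl group, C8 and the phenyl ring, again through C7. Bonds, once for both members: the right-hand side has a new C7-N1 bond, and the C7-O3 bond is gone. C8-N1 drops to a single bond. O3-C8 rises to a double bond.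

The one group that changes is the substituent on C8. In the propyl member it is a straight three-carbon chain, bonded to C8 through its end carbon. In the 2-pyridyl member it is a six-membered ring with one nitrogen, bonded to C8 through the ring carbon next to that nitrogen. That ring nitrogen is a separate atom from N1. On both sides of both reactions the group sits directly on C8, an atom whose bonds change. Its attachment carbon is two bonds from N1 and from O3, and three from C7.

Neither the level nor the medium changes: each number is a reaction energy at B3LYP-D3(BJ)/def2-SVP in the gas phase; reactants and products keep the structures optimised at B3LYP-D3(BJ)/def2-SVP, where their harmonic frequencies are computed as well; right-hand side less left-hand side, taken between the reactant and the product, each at its lowest located minimum: that is either member's reaction energy; a difference of 1.0 kcal/mol or less is too close to call; above that, the lower reaction energy is the more negative or less positive one; each free energy is that of ideal gases at 1 atm and 298.15 K.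

The propyl member has a reaction energy of -21.9 kcal/mol in electronic energy, the 2-pyridyl member one of -21.3 kcal/mol; neither is named as the lower, since 0.6 kcal/mol is too close to call.

The reaction energies in free energy are -21.5 kcal/mol (the propyl member) and -19.8 kcal/mol (the 2-pyridyl member); the difference comes to 1.7 kcal/mol, and the lower value belongs to the propyl member.

The 2-pyridyl member's reaction energy less the propyl member's equals the energy of an exchange on paper, in which the 2-pyridyl member's reaction runs forwards and the propyl member's backwards.

Between electronic energy and free energy the shifts in reaction energy are +0.4 kcal/mol for the propyl member, +1.5 kcal/mol for the 2-pyridyl member; the difference was +0.6 kcal/mol and becomes +1.7 kcal/mol: a change of 1.1 kcal/mol.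

From 132 reactions of this class 178 pairs were formed and counted: signs aside, the median is 1.0 kcal/mol for a reaction energy's shift and 0.5 kcal/mol for a difference's change, and 0.9 kcal/mol bounds the change in eight pairs out of ten; for the 67 pairs that can be ranked in electronic energy, the ranking in free energy is the same in 55, reversed in none and too close to call in 12; this pair is one of the pairs counted for the class.

If a pair is a new one of this class, the difference in electronic energy is kept as the estimate in free energy, with 0.9 kcal/mol either way covering eight cases out of ten; of the 67 ranked pairs the ranking survives in 55; for a single reaction energy the median shift is 1.0 kcal/mol: at least twice a difference's 0.5 kcal/mol; the 0.9 kcal/mol reflects how the differences scatter, not how accurate the harmonic treatment is.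

This pair's own difference changes by 1.1 kcal/mol between the two settings, outside the rule's 0.9 kcal/mol; no ranking can be given in electronic energy; in free energy the propyl member is the lower.

How often such an estimate holds was counted on some computed cases of the class; for further cases it may hold less often.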